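Look first at what is drawn. The diene `[CH2:8]=[CH:2][C:6](=[CH2:3])C` carries a methyl group on C6, and its two ends are C3 and C8. Its partner is the imine `C/[N:1]=[CH:7]/C1OCCO1`, with a methyl group on N1 and a 1,3-dioxolan-2-yl group on C7. In the other member the imine is `C/[N:1]=[CH:7]/C1CC1`, with a cyclopropyl group on C7, and nothing else is changed. What happens to these molecules? Here is the reaction of the 1,3-dioxolan-2-yl member: `C[C:6]([CH:2]=[CH2:8])=[CH2:3].C/[N:1]=[CH:7]/C1OCCO1>>C[C:6]1=[CH:2][CH2:8][N:1](C)[C@H:7](C2OCCO2)[CH2:3]1`. Two bonds form, C3-C7 and C8-N1, and a ring of six atoms closes with C6-C2 as its double bond. So the group we vary sits directly on C7, an atom that gains a bond.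

What would you guess from the structures alone? The forecaster reasoned that the two oxygens of the 1,3-dioxolan-2-yl group would pull electron density out of C7 and make that carbon a better partner for the diene. The forecaster reasoned that the bent ring bonds of the cyclopropyl group would feed density into the imine and make C7 less electrophilic. The forecaster expected the 1,3-dioxolan-2-yl member to have the lower barrier and guessed the size of the gap as well.

Unless something else is named, barriers are counted from the separated molecules and given in electronic energy, in the gas phase, at ωB97M-V/def2-TZVP//B3LYP-D3(BJ)/def2-SVP. The blind forecast that the 1,3-dioxolan-2-yl member would have the lower barrier holds: the barrier in electronic energy above the separated molecules at ωB97M-V/def2-TZVP//B3LYP-D3(BJ)/def2-SVP in the gas phase for the 1,3-dioxolan-2-yl member, 22.1 kcal/mol, is lower than that for the cyclopropyl member, 25.9 kcal/mol. On the size of the difference, the blind forecast of 2.0 kcal/mol for the gap by which the 1,3-dioxolan-2-yl member would lie below the other, both barriers taken in electronic energy above the separated molecules at ωB97M-V/def2-TZVP//B3LYP-D3(BJ)/def2-SVP in the gas phase, came out 1.8 kcal/mol too small, which counts as a hit. Set the cyclopropyl group on C7 in place of the 1,3-dioxolan-2-yl group, and the barrier in electronic energy above the separated molecules at ωB97M-V/def2-TZVP//B3LYP-D3(BJ)/def2-SVP in the gas phase of the cyclopropyl member lies 3.8 kcal/mol above that of the 1,3-dioxolan-2-yl member. And at the level of the geometries themselves? There, the barrier in electronic energy above the separated molecules at B3LYP-D3(BJ)/def2-SVP in the gas phase for the cyclopropyl member, 20.0 kcal/mol, is higher than that for the 1,3-dioxolan-2-yl member, 14.0 kcal/mol.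

Now you can look inside each transition state. The bond orders are of Wiberg's kind, in the IAO basis, at B3LYP-D3(BJ)/def2-SVP. The varied group stands on C7. The bond to ask about next is therefore the one at that carbon, C3-C7. How far has it come? The share of its change in bond order that C3-C7 has made at the transition state of the 1,3-dioxolan-2-yl member, 35%, is larger than that at the transition state of the cyclopropyl member, 23%. And what about C8-N1, the new bond at the nitrogen? The share of its change in bond order that C8-N1 has made at the transition state of the 1,3-dioxolan-2-yl member, 40%, is smaller than that at the transition state of the cyclopropyl member, 55%. Now compare the two bonds within each member: at the transition state of the 1,3-dioxolan-2-yl member, C8-N1 and C3-C7 are about equally far along, while at the transition state of the cyclopropyl member, C8-N1 is further along than C3-C7. How evenly do the two change? The synchronicity at the transition state of the 1,3-dioxolan-2-yl member, 0.93, is larger than that at the transition state of the cyclopropyl member, 0.59. What do you get when you average them? The mean share of their change in bond order that the two forming bonds have made at the transition state of the 1,3-dioxolan-2-yl member, 37%, and that at the transition state of the cyclopropyl member, 39%, are about the same. Where on the path do these saddle points stand? The transition state is early in both members. And where does the step end? The reaction energy in electronic energy between the separate, relaxed molecules of the two sides at ωB97M-V/def2-TZVP//B3LYP-D3(BJ)/def2-SVP in the gas phase for the cyclopropyl member, -33.1 kcal/mol, is higher than that for the 1,3-dioxolan-2-yl member, -35.6 kcal/mol.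

Does the share of C8-N1 go along with the barrier in this pair?

In this pair the lower barrier in electronic energy above the separated molecules at ωB97M-V/def2-TZVP//B3LYP-D3(BJ)/def2-SVP in the gas phase goes with the smaller share of its change in bond order that C8-N1 has made at the transition state.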